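The question is what barrier and what reaction energy each of three levels of theory gives for the step `C/[CH:2]=[N:9]/O.[OH:8][CH:10]([NH2:1])[CH3:4]>>[O:8]=[CH:10][NH2:1].C[CH:2]([NH:9]O)[CH3:4]`.

Two bonds have to form, C4-C2 and H8-N9, and two have to break, C10-C4 and O8-H8. C10-O8 rises to a double bond and C2-N9 drops to a single bond. Read from the structures, the methyl carbon C4 moves from C10 to C2, and the hydrogen H8 moves from O8 to N9. C2 already carries one methyl group and gains C4 as a second, while N9 keeps its hydroxyl group. C10 keeps both N1 and O8. In this way `CC(N)O` ends as `NC=O`, and `C/C=N/O` ends as `CC(C)NO`.

The saddle point of this step and the minima on both sides were optimised at B3LYP-D3(BJ)/def2-SVP, and every other level is a single point on those geometries. At the saddle point six of the seven named atoms, C2, N9, H8, O8, C10 and C4, form a ring, and the bond C10-N1, which also changes, lies outside it.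

Three things are open. How high is the barrier at the level of the geometries? What barrier and reaction energy does each single point give? How far does each barrier stand from the value at the level of the geometries?

Unless something else is named, an energy here is an electronic energy at B3LYP-D3(BJ)/def2-SVP in the gas phase, and a barrier is counted from the separated molecules. Passing the saddle point costs a barrier of 54.7 kcal/mol in electronic energy above the separated molecules at B3LYP-D3(BJ)/def2-SVP in the gas phase. For the overall change the calculation finds a reaction energy of -13.6 kcal/mol in electronic energy between the separate, relaxed molecules of the two sides at B3LYP-D3(BJ)/def2-SVP in the gas phase.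

Now the single points on those geometries. One of them assigns the step a barrier of 66.3 kcal/mol in electronic energy above the separated molecules at M06-2X/def2-TZVP//B3LYP-D3(BJ)/def2-SVP in the gas phase. The overall change carries a reaction energy of -10.9 kcal/mol in electronic energy between the separate, relaxed molecules of the two sides at M06-2X/def2-TZVP//B3LYP-D3(BJ)/def2-SVP in the gas phase. Set against B3LYP-D3(BJ)/def2-SVP, M06-2X/def2-TZVP//B3LYP-D3(BJ)/def2-SVP raises the barrier, counted from the separated molecules, by 11.6 kcal/mol, both in electronic energy in the gas phase.

One single point remains. Here the step has a barrier of 66.3 kcal/mol in electronic energy above the separated molecules at ωB97M-V/def2-TZVP//B3LYP-D3(BJ)/def2-SVP in the gas phase. For the overall change there comes a reaction energy of -11.8 kcal/mol in electronic energy between the separate, relaxed molecules of the two sides at ωB97M-V/def2-TZVP//B3LYP-D3(BJ)/def2-SVP in the gas phase. Set against B3LYP-D3(BJ)/def2-SVP, ωB97M-V/def2-TZVP//B3LYP-D3(BJ)/def2-SVP raises the barrier, counted from the separated molecules, by 11.6 kcal/mol, both in electronic energy in the gas phase.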